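Student: In `Cc1ccc(/[CH:1]=[CH:4]\[CH2:9][B:7](C)C)cc1>>Cc1ccc([C@@H:1]([B:7](C)C)[CH:4]=[CH2:9])cc1`, how high is the barrier, and what does the transition state look like?

Tutor: Seeing only these structures, the forecaster pictured B7 bridging C1 and C9 in a cyclic transition state. The step drawn here, read from left to right, is a 1,3-borotropic shift of an allylboron compound. Let us read the drawing together. On the left, B7 is bound to C9 and the double bond is C1-C4, next to the para-tolyl ring on C1. On the right, B7 is bound to C1 and the double bond is C4-C9. So B7-C1 forms and B7-C9 breaks, C9-C4 rises to a double bond, and C4-C1 drops to a single bond.

The forecaster reasoned that the empty p orbital on boron would overlap the pi system of the three-carbon unit during the shift. It reasoned that the reactant would gain from conjugation of its double bond with the ring and that the product would lose this. The forecaster concluded that the product would be less stable than the reactant. It thought the methyl groups on boron would blunt its Lewis acidity and would raise the barrier somewhat. From all this the forecaster inferred a figure for the barrier.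

For the geometry, the forecaster reasoned that a mildly uphill step would make B7-C1 a bit shorter than B7-C9 at the transition state. It expected both bonds to be stretched well beyond a normal boron-carbon single bond. Then the forecaster guessed a length for each of them. It concluded that the transition state would be central because the bridge should keep both bonds at comparable lengths.

Let us turn to the calculation and take the height of the step. Energies are given in free energy (low modes after Grimme, 1 M) at ωB97M-V/def2-TZVP//B3LYP-D3(BJ)/def2-SVP in the gas phase, unless something else is named, and a barrier is counted from the minimum at the reactant end of the path. In the calculation, the path runs in one stage. The climb comes out as a barrier of 14.9 kcal/mol in free energy (low modes after Grimme, 1 M) above the minimum at the reactant end of the path at ωB97M-V/def2-TZVP//B3LYP-D3(BJ)/def2-SVP in the gas phase. The blind forecast of 16.0 kcal/mol for the barrier in free energy (low modes after Grimme, 1 M) above the minimum at the reactant end of the path at ωB97M-V/def2-TZVP//B3LYP-D3(BJ)/def2-SVP in the gas phase lies 1.1 kcal/mol over the calculated value and counts as a hit. The step as a whole carries a reaction energy of 3.6 kcal/mol in free energy (low modes after Grimme, 1 M) between the minima at the two ends of the path at ωB97M-V/def2-TZVP//B3LYP-D3(BJ)/def2-SVP in the gas phase.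

Now the two bonds at boron. The product has B7-C1 at 1.60 Å at the product end of the path. The optimised saddle point has B7-C1 at 1.82 Å at the transition state. The forecast of 2.15 Å for B7-C1 is 0.33 Å longer than the calculated value. On the other side of the shift, the reactant has B7-C9 at 1.59 Å at the reactant end of the path. The saddle point has B7-C9 at 1.89 Å at the transition state. The forecast of 2.25 Å for B7-C9 is 0.36 Å longer than the calculated value. B7-C9 at the transition state, 1.89 Å, is longer than B7-C1, 1.82 Å.

Lengths are one measure, and electrons give another. Charges are IAO charges and bond orders are Wiberg bond orders in the IAO basis, at B3LYP-D3(BJ)/def2-SVP. The two bonds at boron carry a bond order of 0.58 for B7-C1 at the transition state and a bond order of 0.53 for B7-C9. Within the carbon chain the saddle point has a bond order of 1.32 for C9-C4 and a bond order of 1.20 for C4-C1. For the charges, the reactant has 0.35 e on B7 at the reactant end of the path and -0.38 e on C9. The saddle point has 0.20 e on B7 at the transition state and -0.30 e on C9.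

That leaves your second question, the look of the transition state. How far have the bonds come? B7-C1 has covered 61% of the way to its product bond order, and B7-C9 has covered 48% of the way to its product bond order. The two forming and breaking bonds have made 54% of their change in bond order on average. The blind forecast that the transition state would be central holds: this is a central transition state.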